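Cyclopentyl member: `CC[C@@:4]1(C2CCCC2)[CH2:8][C:2](=O)[O:6]1>>CC[C:4](C1CCCC1)=[CH2:8].O=[C:2]=[O:6]`. 1,3-dioxolan-2-yl member: `CC[C@@:4]1(C2OCCO2)[CH2:8][C:2](=O)[O:6]1>>CC[C:4](C1OCCO1)=[CH2:8].O=[C:2]=[O:6]`. The two reactions shown share their class: either one, taken from left to right as drawn, is a loss of carbon dioxide from a beta-lactone ([2+2] cycloreversion to an alkene).

One group differs between the two: the cyclopentyl member has a cyclopentyl ring on C4 where the 1,3-dioxolan-2-yl member has a 1,3-dioxolan-2-yl ring. The left-hand side of each reaction is one molecule, built on a four-membered ring of C4, C8, C2 and O6, with a carbonyl oxygen outside the ring on C2, and with an ethyl group and the changed group on C4. The right-hand side is two molecules: carbon dioxide, which holds C2, O6 and that carbonyl oxygen, and an alkene, which holds C4 and C8, with C8 as its methylene end. Between the two sides, C8-C2 breaks and C4-O6 breaks, in both members alike. C8-C4 rises to a double bond, and O6-C2 rises to a double bond. The changed group sits directly on C4, an atom whose bonds change, on both sides: on a ring atom of the lactone at the left and on an alkene carbon at the right. In the 1,3-dioxolan-2-yl member it is attached through the ring carbon between its two oxygens, and each of those oxygens is two bonds from C4.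

One definition serves both members: right-hand side less left-hand side, taken between the separate, relaxed molecules of the two sides; the structures of reactants and products were optimised once, in the gas phase, and both media use them; lower means more negative or less positive, and a lower member is named only where the two differ by more than 1.0 kcal/mol; the four reaction energies are electronic energies, computed at B3LYP-D3(BJ)/def2-SVP. In the gas phase the cyclopentyl member shows a reaction energy of -4.5 kcal/mol, the 1,3-dioxolan-2-yl member one of -3.4 kcal/mol; the two differ by 1.1 kcal/mol, with the cyclopentyl member the lower. The cyclopentyl member has a reaction energy of -1.1 kcal/mol in a conductor-like polarizable continuum model of acetonitrile, the 1,3-dioxolan-2-yl member one of -1.3 kcal/mol; the two differ by 0.2 kcal/mol: too close to call. Subtracting the cyclopentyl member's reaction energy from the 1,3-dioxolan-2-yl member's gives the energy of a formal exchange: the 1,3-dioxolan-2-yl member's reaction forwards, the cyclopentyl member's backwards. From the gas phase to the conductor-like model of acetonitrile, +3.4 kcal/mol is the shift of the cyclopentyl member's reaction energy and +2.1 kcal/mol that of the 1,3-dioxolan-2-yl member's; that takes the difference from +1.1 kcal/mol to -0.2 kcal/mol: a change of 1.3 kcal/mol. Within the class (196 counted pairs from 106 reactions), one reaction energy shifts by 2.7 kcal/mol and a pair's difference by 0.6 kcal/mol (median sizes); in eight pairs out of ten the difference changes by 1.0 kcal/mol at most; ranking is possible in the gas phase for 140 pairs: in the conductor-like model of acetonitrile the ranking comes out the same in 120, opposite in none, too close to call in 20; this pair was itself counted for the class. Looking ahead to the next pair of this class, no correction is applied: the difference in the gas phase is taken over in the conductor-like model of acetonitrile, and eight times out of ten that misses by 1.0 kcal/mol or less; the lower member stays the lower in 120 of 140 pairs that can be ranked; one reaction energy alone shifts by 2.7 kcal/mol in the median, at least double the 0.6 kcal/mol of a difference; the 1.0 kcal/mol reflects how the differences scatter, not how accurate the continuum model is. This pair's own difference changes by 1.3 kcal/mol between the two settings, outside the rule's 1.0 kcal/mol; the ranking that can be given in the gas phase, with the cyclopentyl member lower, is too close to call in the conductor-like model of acetonitrile.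

How often such an estimate holds was counted on some computed cases of the class; for further cases it may hold less often.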